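`FC(F)(F)c1cccc([C:3]#[N+:1][CH-:6][C:7](C(F)(F)F)=[O:4])c1`

The one place that changes is the group on C3. Four groups are tried there: 3-(trifluoromethyl)phenyl, (trimethylsilyl)methyl, 4-(methoxycarbonyl)phenyl and 2-methoxyphenyl. I begin with the 3-(trifluoromethyl)phenyl member, drawn as a whole: `FC(F)(F)c1cccc([C:3]#[N+:1][CH-:6][C:7](C(F)(F)F)=[O:4])c1>>FC(F)(F)c1cccc(-[c:3]2[o:4][c:7](C(F)(F)F)[cH:6][n:1]2)c1`.

I read the left side. C3 is triply bonded to N1. N1 carries the plus charge. C6 carries the minus charge and one hydrogen. C6 is bonded to C7. C7 bears a trifluoromethyl group and a double bond to O4. That whole chain from C3 to O4 is common to all four reactants. Only the group on C3 is different.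

Now the right side. The product has a five-membered ring with one oxygen and one nitrogen in it. I trace that ring atom by atom: C3, N1, C6, C7, O4, and back to C3. So C3-O4 forms, and that is the new bond. C7-O4 drops to a single bond. C6-C7 rises to a double bond. C3-N1 is drawn triple on the left and double on the right. The same closure is drawn for every member. I am settled on that.

Next, what differs. I write out the other three reactants: `C[Si](C)(C)C[C:3]#[N+:1][CH-:6][C:7](=[O:4])C(F)(F)F`, `COC(=O)c1ccc([C:3]#[N+:1][CH-:6][C:7](=[O:4])C(F)(F)F)cc1` and `COc1ccccc1[C:3]#[N+:1][CH-:6][C:7](=[O:4])C(F)(F)F`. I look at the atom bonded directly to C3. Three members have a benzene ring carbon there. The (trimethylsilyl)methyl member has a methylene carbon there, and that carbon carries the silicon. That gives me two groups of members.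

Inside the group with the benzene ring, the place of the substituent changes. In the 2-methoxyphenyl member the methoxy group stands ortho to the ring carbon bonded to C3. In the 3-(trifluoromethyl)phenyl member the trifluoromethyl group stands meta to it. In the 4-(methoxycarbonyl)phenyl member the ester group stands para to it. Every one of these changes sits on C3 or beyond it. C3 is also one end of the new bond. The trifluoroacetyl end, with O4, is drawn alike throughout.

So the questions are plain. How high is the climb to the ring closure? Does it differ between my two groups? Does the place of the substituent on the benzene ring show up in it? And which other quantity moves from member to member?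

I need energies now. Energies are given in electronic energy at ωB97M-V/def2-TZVP//B3LYP-D3(BJ)/def2-SVP in the gas phase and a barrier is counted from the reactant at its lowest located minimum, unless something else is named.

The barrier comes first. The four members line up, in rising order of the barrier in electronic energy above the reactant at its lowest located minimum at ωB97M-V/def2-TZVP//B3LYP-D3(BJ)/def2-SVP in the gas phase: the 3-(trifluoromethyl)phenyl member, 0.7 kcal/mol, and the 4-(methoxycarbonyl)phenyl member, 0.8 kcal/mol, and the 2-methoxyphenyl member, 1.1 kcal/mol, and the (trimethylsilyl)methyl member, 1.3 kcal/mol, about the same. The series spans a range of 0.6 kcal/mol between the lowest and the highest value of the barrier in electronic energy above the reactant at its lowest located minimum at ωB97M-V/def2-TZVP//B3LYP-D3(BJ)/def2-SVP in the gas phase in the series. Where on the path does the saddle point lie? The transition state is early in all four members.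

I take one other quantity at a time. The reaction energy is next. All four members close the same ring from the same chain, so I ask how much energy each closure gives up. The closure comes out, in rising order of the reaction energy in electronic energy between the reactant and the product, each at its lowest located minimum at ωB97M-V/def2-TZVP//B3LYP-D3(BJ)/def2-SVP in the gas phase: the 3-(trifluoromethyl)phenyl member, -48.0 kcal/mol, and the 4-(methoxycarbonyl)phenyl member, -47.2 kcal/mol, about the same; the 2-methoxyphenyl member, -42.8 kcal/mol; the (trimethylsilyl)methyl member, -39.4 kcal/mol.

Now a geometry question. How far apart are C3 and O4 at the saddle point? I take the two members with the electron count of their substituents left aside, and simply read the structures. The optimised structures have a C3-O4 distance of 2.49 Å at the transition state of the 3-(trifluoromethyl)phenyl member and a C3-O4 distance of 2.47 Å at the transition state of the 4-(methoxycarbonyl)phenyl member. The other two structures have a C3-O4 distance of 2.44 Å at the transition state of the 2-methoxyphenyl member and a C3-O4 distance of 2.35 Å at the transition state of the (trimethylsilyl)methyl member.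

Now charges, one atom at a time. The bond orders are of Wiberg's kind, in the IAO basis and the charges are IAO charges, at B3LYP-D3(BJ)/def2-SVP. I start at O4, the atom that closes onto C3. In rising order of the charge on O4 at the transition state: the (trimethylsilyl)methyl member, -0.51 e; the 2-methoxyphenyl member, -0.48 e, and the 3-(trifluoromethyl)phenyl member, -0.47 e, and the 4-(methoxycarbonyl)phenyl member, -0.47 e, about the same.

What about the other end of the new bond? C3 is the atom that carries the varied group itself, so I want its charge member by member. The saddle points carry a charge of 0.23 e on C3 at the transition state of the 3-(trifluoromethyl)phenyl member and a charge of 0.24 e on C3 at the transition state of the 4-(methoxycarbonyl)phenyl member. The remaining two carry a charge of 0.25 e on C3 at the transition state of the 2-methoxyphenyl member and a charge of 0.25 e on C3 at the transition state of the (trimethylsilyl)methyl member.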